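The molecule `[CH2-:8][N+:3]#[C:2]c1ccc(OC)cc1` carries a methoxyphenyl group on C2 and two hydrogens on C8. The alkyne `[CH:9]#[C:5]CC(F)F` has a hydrogen on C9 and a carbon chain on C5: a methylene, then a difluoromethyl group. The two meet in `COc1ccc([C:2]#[N+:3][CH2-:8])cc1.FC(F)C[C:5]#[CH:9]>>COc1ccc([C:2]2=[N:3][CH2:8][CH:9]=[C:5]2CC(F)F)cc1`, where C2-C5 forms and C8-C9 forms. The product `COc1ccc(C2=NCC=C2CC(F)F)cc1` holds a five-membered ring.

What is changed in the second reaction? The fluoro member keeps the same first molecule and takes the alkyne `[CH:9]#[C:5]CF`. In both members the fluorine stands off the reacting atoms: on the carbon next to C5 in the fluoro member, on the carbon beyond it in the difluoromethyl member.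

What should that do to the barrier? From these structures the forecaster reasoned that electron withdrawal on the alkyne would lower the barrier. It reasoned that inductive pull should fade by a roughly constant factor with each bond. Two fluorines at the remote position should therefore pull about as strongly on C5 as one fluorine at the near position. The forecaster expected the two barriers to come out about the same, with a marginal lean toward the fluoro member having the lower one.

The level is ωB97M-V/def2-TZVP//B3LYP-D3(BJ)/def2-SVP in the gas phase and the energies are given in electronic energy, unless something else is named; a barrier is counted from the separated molecules. The blind forecast that the two barriers would come out about the same does not hold: the barrier in electronic energy above the separated molecules at ωB97M-V/def2-TZVP//B3LYP-D3(BJ)/def2-SVP in the gas phase for the difluoromethyl member, 7.3 kcal/mol, is higher than that for the fluoro member, 4.5 kcal/mol. As for the size of the gap, the blind forecast of 0.5 kcal/mol for the gap between the two barriers in electronic energy above the separated molecules at ωB97M-V/def2-TZVP//B3LYP-D3(BJ)/def2-SVP in the gas phase came out 2.3 kcal/mol too small. In the calculation, the barrier in electronic energy above the separated molecules at ωB97M-V/def2-TZVP//B3LYP-D3(BJ)/def2-SVP in the gas phase of the fluoro member lies 2.8 kcal/mol below that of the difluoromethyl member.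

What do the transition states of the two members look like? Bond orders are Wiberg bond orders in the IAO basis, at B3LYP-D3(BJ)/def2-SVP. The chain stands on C5. The bond to ask about is C2-C5, and then C8-C9 at the terminal carbon. The two members are about the same in the mean share of their change in bond order that the two forming bonds have made, the share of its change in bond order that C2-C5 has made and the share of its change in bond order that C8-C9 has made, all at the transition state. Within one transition state the two bonds can also be set against each other. C8-C9 and C2-C5 are about equally far along at the transition state of the difluoromethyl member.

How evenly do the two bonds change in each member? The synchronicity at the transition state of the difluoromethyl member, 0.94, is larger than that at the transition state of the fluoro member, 0.87.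

Where on the path do these saddle points lie? The transition state is early in both members.

And where does the step end? For the products, the reaction energy in electronic energy between the separate, relaxed molecules of the two sides at ωB97M-V/def2-TZVP//B3LYP-D3(BJ)/def2-SVP in the gas phase for the fluoro member, -96.2 kcal/mol, is lower than that for the difluoromethyl member, -94.7 kcal/mol.

For a second look at the barriers, the barrier in electronic energy above the separated molecules at B3LYP-D3(BJ)/def2-SVP in the gas phase for the fluoro member, 1.7 kcal/mol, is lower than that for the difluoromethyl member, 4.6 kcal/mol.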